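`COc1ccc([CH:9]=[N+:1]=[N-:2])cc1.C[C:8]#[C:6]C(F)F`

Notes on this step, for later. Start with the ring of atoms in which the bonds change: C9, N1, N2, C6 and C8, five atoms in all. The reaction as drawn is `COc1ccc([CH:9]=[N+:1]=[N-:2])cc1.C[C:8]#[C:6]C(F)F>>COc1ccc([C@@H:9]2[N:1]=[N:2][C:6](C(F)F)=[C:8]2C)cc1`. The step drawn here, read from left to right, is a 1,3-dipolar cycloaddition of a diazo compound to an alkyne.

Now the left side. The diazo compound `COc1ccc([CH:9]=[N+:1]=[N-:2])cc1` offers a chain of three atoms: C9 is joined to N1 and N1 to N2, with the positive formal charge on N1 and the negative one on N2. C9 carries one hydrogen and a benzene ring with a methoxy group in the para position. The alkyne `C[C:8]#[C:6]C(F)F` offers two atoms, C8 and C6, joined by a triple bond; C8 bears the methyl group and C6 the difluoromethyl group. Three atoms plus two atoms, so a five-membered ring closes through two new bonds: C9-C8 forms at one end of the chain and N2-C6 at the other.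

On the right side stands `COc1ccc([C@@H:9]2[N:1]=[N:2][C:6](C(F)F)=[C:8]2C)cc1`, where C9 is a ring carbon that keeps its hydrogen and its benzene ring. C9-N1 drops to a single bond. C8-C6 is a double bond in the ring, where the alkyne has a triple bond. The formal charges are gone.

That much the structures give. What they leave open is the energy along the way and where the atoms stand on it. Two conventions for these notes. The charges are IAO charges and the bond orders are of Wiberg's kind, in the IAO basis. Unless something else is named, barriers are counted from the complex of the two partners and given in electronic energy, in the gas phase, at B3LYP-D3(BJ)/def2-SVP.

The two distances to watch along the path are C9-C8 and N2-C6. 3% into the stretch of the path in which the bonds change, the electronic energy at B3LYP-D3(BJ)/def2-SVP in the gas phase stands at 12.7 kcal/mol above the complex of the two partners; C9-C8 is 2.65 Å long (bond order 0.06), N2-C6 is 2.57 Å long (0.06).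

Where does the transition state lie? The transition state comes at 33% of the stretch of the path in which the bonds change. Judged by how far the bond changes have come at the transition state, 26% on average (under 40% early, over 60% late), the transition state is early; the per cent of the stretch says where it lies on the way, which is another measure.

How high is the climb to it? The climb comes out as a 19.4 kcal/mol barrier at B3LYP-D3(BJ)/def2-SVP in the gas phase, in electronic energy, above the complex of the two partners. Alongside it stands a 20.4 kcal/mol barrier at ωB97M-V/def2-TZVP//B3LYP-D3(BJ)/def2-SVP in the gas phase, in electronic energy, above the complex of the two partners. Along the path the bonds change in one stage.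

Past the transition state, back to C9 with C8 and N2 with C6. 76% into the stretch of the path in which the bonds change, the electronic energy at B3LYP-D3(BJ)/def2-SVP in the gas phase stands at 8.7 kcal/mol below the complex of the two partners; C9-C8 is 1.72 Å long (bond order 0.86), N2-C6 is 1.82 Å long (0.78). The point at 76% of that stretch is not the path's end: its energy stands 34.7 kcal/mol above the minimum at the product end of the path. The calculation gives a -43.4 kcal/mol reaction energy at B3LYP-D3(BJ)/def2-SVP in the gas phase, in electronic energy, between the minima at the two ends of the path.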